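`C1CN(C([C@@H]2C[C@H](C(N3CCN(CC3)c3snc(CCC)n3)=O)CN2[C:1]([O:6][C:2](C)(C)[CH3:4])=[O:5])=O)CC1`

Where does H4 stand at the transition state of the step on our board? Here is the step as drawn: `C1CN(C([C@@H]2C[C@H](C(N3CCN(CC3)c3snc(CCC)n3)=O)CN2[C:1]([O:6][C:2](C)(C)[CH3:4])=[O:5])=O)CC1>>C1CCN(C1)C([C@H]1N(C[C@@H](C(=O)N2CCN(CC2)c2snc(CCC)n2)C1)[C:1]([OH:5])=[O:6])=O.C[C:2](C)=[CH2:4]`. In kind, the step is a loss of isobutene from a tert-butyl carbamate.

Let us read the left side slowly. The ring nitrogen carries C1, and C1 bears O5 through a double bond and O6 through a single bond. O6 is joined to C2, a carbon with three methyl groups on it. C4 is one of those methyl carbons, and H4 is one of its hydrogens. On the right, the former H4 is bonded to O5, and C2 and C4 belong to isobutene.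

Two bonds must break, O6-C2 and C4-H4, and one must form, O5-H4. In the drawing, C1-O5 becomes a single bond, while C1-O6 and C2-C4 each rise to a double bond.

So we ask: which atom stands nearer H4 in the transition state, C4 or O5? How far apart are O6 and C2 there? And what does the step cost? The drawing answers none of these, so we turn to the calculation.

Our yardsticks are O6-C2 measuring 1.46 Å at the reactant end of the path and C4-H4 measuring 1.09 Å at the path's reactant end. Against those, the calculation has 1.38 Å for O5-H4 and 2.20 Å for O6-C2 and 1.26 Å for C4-H4 at the saddle. For the new bond, our yardstick is O5-H4 measuring 0.98 Å at the product end of the path.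

We want a second measure beside the lengths. For that, GFN2-xTB provided the bond orders, of Wiberg's kind. The three bonds that form or break carry O5-H4 with a bond order of 0.30 at the transition state, C4-H4 with a bond order of 0.53 and O6-C2 with a bond order of 0.19. Among the bonds whose order moves, we have C1-O5 with a bond order of 1.29 and C1-O6 with a bond order of 1.44, with C2-C4 with a bond order of 1.37 beside them.

Now the cost. Before any figure, the zero is the reactant-side minimum, with gas-phase free energy (298 K, 1 atm, low modes after Grimme). The origin of both geometries and energies is the neural network potential OrbMol v2. The potential approximates ωB97M-V in def2-TZVPD. The electronic energies were corrected by a small network taught on similar steps at the potential's target DFT level. For this step the calculation returns an activation barrier of 35.7 kcal/mol. And where does the step finish? It comes with a reaction energy of 9.2 kcal/mol between the path's two minima, where the products lie together as one complex. A single initial conformer lies behind the barrier. Thermal terms come from the potential without the correction.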